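The groups on and next to the reacting atoms can be read straight off the drawing: `CC(=O)[N-:6][N+:3](C)=[CH2:2].CC(=O)N[CH:1]=[CH2:8]>>CC(=O)N[C@H:1]1[CH2:2][N:3](C)[N:6](C(C)=O)[CH2:8]1`. The step drawn here, read from left to right, is a 1,3-dipolar cycloaddition of an azomethine imine to an alkene.

In the azomethine imine `[CH2:2]=[N+:3](C)[N-:6]C(C)=O`, the chain of reacting atoms runs from the methylene end C2 through N3 to N6. C2 carries two hydrogens and a double bond to N3. N3 carries a methyl group and the positive charge, and N6, with the negative charge, carries an acetyl group. The alkene `[CH2:8]=[CH:1]NC(C)=O` has an acetamido group, joined through its nitrogen, and one hydrogen on C1, while C8 at the other end of the double bond is a methylene end with two hydrogens. The product `CC(=O)N[C@H:1]1[CH2:2][N:3](C)[N:6](C(C)=O)[CH2:8]1` is a neutral five-membered ring of three carbons and two nitrogens, with no charge drawn on any atom. Two bonds form: the new bond C2-C1 joins the methylene end of the dipole to the carbon with the acetamido group, and the new bond N6-C8 joins the acetyl-bearing nitrogen to the methylene end of the alkene. C2-N3 drops to a single bond, and C1-C8 drops to a single bond. C1 in the product is a stereocentre, drawn with one definite configuration.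

The geometries come from B3LYP-D3(BJ)/def2-SVP and stay the same at both levels; a reaction energy is the difference between the separate, relaxed molecules of the two sides; the comparison is of electronic energies in the gas phase. The reaction energy of this step is -42.9 kcal/mol at B3LYP-D3(BJ)/def2-SVP, -46.0 kcal/mol at ωB97M-V/def2-TZVP; that is a shift of -3.1 kcal/mol. Over 238 counted steps of this class, the median shift is -1.9 kcal/mol, with eight of ten between -2.9 kcal/mol and -0.7 kcal/mol; among those counted, this step lies under that span. With a further step of this class in hand, its reaction energy at B3LYP-D3(BJ)/def2-SVP less 1.9 kcal/mol stands for the one at ωB97M-V/def2-TZVP, usually to within 1.2 kcal/mol, as far as that span reaches from the median; what the margin covers is the shift's spread among the counted steps, not the error of either level. For this step the rule yields -42.9 kcal/mol less 1.9 kcal/mol, that is -44.8 kcal/mol, where ωB97M-V/def2-TZVP gives -46.0 kcal/mol, a gap of 1.2 kcal/mol, inside the margin; since the margin is the span's longer side, a step beyond the end nearer the median can still lie inside it.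

How often such an estimate holds was counted on some computed cases of the class; for further cases it may hold less often.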